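Start with what the drawing shows. The reactant `C[C:3](=O)[N:1](C)[CH2:5][O:7]O` is an amide. Its nitrogen N1 carries three carbon groups: a methyl group, the acetyl carbon C3 with its carbonyl oxygen and its own methyl group, and the methylene carbon C5. C5 in turn holds O7, the inner oxygen of a hydroperoxy group, and the outer oxygen carries the hydrogen. The products are the imine `[CH2:5]=[N:1]C` and the peroxy acid `C[C:3](=O)[O:7]O`. To get there, C3-O7 forms, N1-C3 breaks, C5-O7 breaks, and C5-N1 rises to a double bond. The four reacting atoms N1, C3, O7 and C5 make a ring of four atoms at the transition state, so the acetyl group moves from nitrogen to oxygen within one molecule.

What would one expect from the structures alone? The forecaster reasoned that a four-centre shift has poor overlap and that the amide carbonyl is a reluctant partner for an oxygen of low nucleophilicity, so the barrier was expected to be large. The forecaster pictured O7 bonding to C3 as the opening event, and it reasoned that C5-O7 would give way only once that new bond was partly in place. The path would then have an addition-like stage and a fragmentation stage over one saddle point. The forecaster thought that such a saddle point would sit in the middle of the path.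

Now to the computed path, with two conventions set down beforehand. For the energies, barriers are counted from the minimum at the reactant end of the path; unless something else is named they are given in electronic energy, in the gas phase, at B3LYP-D3(BJ)/def2-SVP. For the bonding, the charges are IAO charges and the bond orders are of Wiberg's kind, in the IAO basis.

The place to look at the outset is the pair of bonds at O7, the old one to C5 and the new one to C3. In the calculation, at 25% of the stretch of the path in which the bonds change the electronic energy at B3LYP-D3(BJ)/def2-SVP in the gas phase is 44.4 kcal/mol above the minimum at the reactant end of the path, with C3-O7 at 2.17 Å (bond order 0.14), N1-C3 at 1.45 Å (0.97), C5-O7 at 1.82 Å (0.68).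

Next, where is the top of the hill? The optimised saddle point gives a barrier in electronic energy above the minimum at the reactant end of the path at B3LYP-D3(BJ)/def2-SVP in the gas phase that comes to 56.2 kcal/mol. Beside it stands a barrier in electronic energy above the minimum at the reactant end of the path at ωB97M-V/def2-TZVP//B3LYP-D3(BJ)/def2-SVP in the gas phase that comes to 59.3 kcal/mol. On the height, the blind forecast of 41.0 kcal/mol for the barrier in electronic energy above the minimum at the reactant end of the path at B3LYP-D3(BJ)/def2-SVP in the gas phase was 15.2 kcal/mol too low.

As to location, the transition state lies at 44% of the stretch of the path in which the bonds change. The blind forecast that the transition state would be central holds: judged by how far the bond changes have come, the transition state is central.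

Just past the top, the amide bond N1-C3 is the one to watch, next to the two bonds at O7. Here at 50% of the stretch of the path in which the bonds change the electronic energy at B3LYP-D3(BJ)/def2-SVP in the gas phase is 55.4 kcal/mol above the minimum at the reactant end of the path, with C3-O7 at 1.81 Å (bond order 0.50), N1-C3 at 1.56 Å (0.76), C5-O7 at 2.32 Å (0.19).

Which of the two bonds at O7 moves ahead of the other? Two markers speak to that: C5-O7 reaches half of its change at 34% of the stretch of the path in which the bonds change, and C3-O7 reaches half of its change at 52% of that stretch. Concerning the sequence, the blind forecast that C3-O7 would change before C5-O7 along the path does not hold: along the path C3-O7 lags behind C5-O7. The amide bond can be placed against the methylene-oxygen bond as well: along the path N1-C3 lags behind C5-O7.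

That leaves the outline of the whole path, and for this the blind forecast that the path would run in two stages does not hold: the path has a single stage.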